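`CC(=O)[C:7]([CH:3]=[CH2:5])=[CH2:8].N#Cc1cccc([CH:4]=[O:9])c1`

Question: what does exchanging the acetyl group on C7 for a methoxy group do to the barrier and the transition state of this ring closure?

The acetyl reaction as drawn is `CC(=O)[C:7]([CH:3]=[CH2:5])=[CH2:8].N#Cc1cccc([CH:4]=[O:9])c1>>CC(=O)[C:7]1=[CH:3][CH2:5][C@H:4](c2cccc(C#N)c2)[O:9][CH2:8]1`. The methoxy member uses the diene `CO[C:7]([CH:3]=[CH2:5])=[CH2:8]` with the same aldehyde. In both, C4 and O9 are the aldehyde carbon and oxygen, and C4 bears the cyanophenyl ring. The diene runs C5, C3, C7, C8. C5-C4 forms and C8-O9 forms, closing a ring of six atoms. C4-O9 drops to a single bond. C5-C3 drops to a single bond, C7-C8 drops to a single bond, and C3-C7 rises to a double bond. The varied group sits on C7. C7 takes part in neither forming bond, and it is bonded directly to C8, one end of the forming bond C8-O9. C5 stands two bonds away from C7, through C3.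

The forecaster reasoned that the acetyl group would pull electron density out of the diene, while the methoxy group would raise its donor ability. It reasoned that this enrichment should help C5-C4 form from the methoxy diene. The forecaster expected the methoxy member to have the lower barrier. It reasoned that the regiochemistry would leave the donor partly unused, and it expected a moderate gap.

The setting, unless another is named: electronic energy, ωB97M-V/def2-TZVP//B3LYP-D3(BJ)/def2-SVP, the gas phase, with a barrier measured from the separated molecules. The blind forecast that the methoxy member would have the lower barrier does not hold: the barrier in electronic energy above the separated molecules at ωB97M-V/def2-TZVP//B3LYP-D3(BJ)/def2-SVP in the gas phase for the acetyl member, 18.4 kcal/mol, is lower than that for the methoxy member, 28.8 kcal/mol. On the size of the gap, the blind forecast of 3.0 kcal/mol for the gap by which the methoxy member would lie below the other, both barriers taken in electronic energy above the separated molecules at ωB97M-V/def2-TZVP//B3LYP-D3(BJ)/def2-SVP in the gas phase, came out 13.4 kcal/mol too large. Across the exchange on C7, the barrier in electronic energy above the separated molecules at ωB97M-V/def2-TZVP//B3LYP-D3(BJ)/def2-SVP in the gas phase of the acetyl member lies 10.4 kcal/mol below that of the methoxy member.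

Next come the two transition states, where the reacting atoms of each member form a ring of six atoms on the endo path. The bond orders are of Wiberg's kind, in the IAO basis, at B3LYP-D3(BJ)/def2-SVP. The group stands on C7, bonded to C8. The next bond to ask about is C8-O9. The two members are about the same in the mean share of their change in bond order that the two forming bonds have made, the share of its change in bond order that C8-O9 has made and the synchronicity, all at the transition state. The bond at the other end of the diene is C5-C4. The share of its change in bond order that C5-C4 has made at the transition state of the acetyl member, 42%, is smaller than that at the transition state of the methoxy member, 48%. Inside the acetyl member, C8-O9 and C5-C4 are about equally far along at the transition state of the acetyl member. For the position on the path, the transition state is central in both members.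

The step ends at the acetyl product `CC(=O)C1=CC[C@H](c2cccc(C#N)c2)OC1` and the methoxy product `COC1=CC[C@@H](c2cccc(C#N)c2)OC1`. Between the two ends of the step, the reaction energy in electronic energy between the separate, relaxed molecules of the two sides at ωB97M-V/def2-TZVP//B3LYP-D3(BJ)/def2-SVP in the gas phase for the methoxy member, -25.3 kcal/mol, is higher than that for the acetyl member, -30.6 kcal/mol. One further comparison comes from the geometry optimisations themselves: the barrier in electronic energy above the separated molecules at B3LYP-D3(BJ)/def2-SVP in the gas phase for the methoxy member, 22.9 kcal/mol, is higher than that for the acetyl member, 12.9 kcal/mol.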